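What did the forecaster have in front of it, and what was missing? It had the drawn structures, the list of bonds that change, the method and the medium. It had no energy, no length and no bond order from the calculation.

The structures themselves say this. In `C=[C:5](C/C=C\N)[C:7](O)(O)[OH:8]` the carbon C7 carries three hydroxyl groups and is joined to the alkene carbon C5. One of those hydroxyl groups is O8 with its hydrogen H8. On the product side stand `O[C:7](O)=[O:8]` and `C=[CH:5]C/C=C\N`. To get there, C5-H8 forms, O8-H8 breaks and C7-C5 breaks. The bond C7-O8 rises to a double bond. The reacting atoms H8, O8, C7 and C5 close a ring of four atoms at the transition state.

How would one reason from that to a barrier? The forecaster reasoned that a four-membered array gives poor orbital overlap, so that the barrier should be large whatever the energy of reaction. It expected two features to soften it. The forecaster thought that the oxygen lone pairs on C7 would stabilise the departing fragment as C7-C5 stretches. It reasoned, mistakenly, that charge building at C5 could spread over the neighbouring double bond; such a charge lies in a σ orbital at right angles to C5's own π bond, and a saturated carbon cuts it off from the other double bond. For the geometry, the forecaster pictured C7-C5 as considerably stretched and O8-H8 as elongated, with H8 expected to be partly bonded to C5 already. The forecaster judged bond breaking and hydrogen transfer to be about equally advanced, and it concluded that the transition state would be central.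

What has to be known to test this? The geometry of the saddle point comes before anything else. How long is the carbon-carbon bond there? From a C7-C5 distance of 1.53 Å at the reactant end of the path, the optimised structures go to a C7-C5 distance of 2.07 Å at the transition state. On this bond, the forecast of 2.15 Å for C7-C5 is 0.08 Å longer than the calculated value and counts as a hit.

And the hydroxyl bond that gives up its hydrogen? The starting value is an O8-H8 distance of 0.97 Å at the reactant end of the path, and the saddle point has an O8-H8 distance of 1.24 Å at the transition state. The forecast of 1.30 Å for O8-H8 is 0.06 Å longer than the calculated value and counts as a hit. The new bond to carbon shows a C5-H8 distance of 1.42 Å, on its way to a C5-H8 distance of 1.10 Å at the product end of the path.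

Lengths alone do not say how far each bond has come; bond orders are needed for that, and they need a definition: the charges are IAO charges and the bond orders are of Wiberg's kind, in the IAO basis. In these terms, C7-C5 has made 62% of its change in bond order at the transition state, and O8-H8 has made 57% of its change in bond order. For the forming bond, C5-H8 has made 36% of its change in bond order. Over all of them, the three forming and breaking bonds have made 52% of their change in bond order on average. Where along the path does the saddle point then lie? As to its position, the blind forecast that the transition state would be central holds: the saddle point is central.

Does charge move within the ring of reacting atoms? The calculation has C5 with a charge of -0.01 e at the reactant end of the path and C5 with a charge of -0.23 e at the transition state. At the other end of the breaking bond it finds C7 with a charge of 0.57 e at the reactant end of the path and C7 with a charge of 0.68 e at the transition state.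

The remaining question is the height of the climb, and before any energy its convention must be fixed: what follows is electronic energy at B3LYP-D3(BJ)/def2-SVP in the gas phase wherever nothing else is named, with each barrier counted from the minimum at the reactant end of the path. The two ends of the path are linked by a -16.2 kcal/mol reaction energy in electronic energy between the minima at the two ends of the path at B3LYP-D3(BJ)/def2-SVP in the gas phase. Between them the computed path passes over a 68.7 kcal/mol barrier in electronic energy above the minimum at the reactant end of the path at B3LYP-D3(BJ)/def2-SVP in the gas phase. Set against that number, the blind forecast of 44.0 kcal/mol for the barrier in electronic energy above the minimum at the reactant end of the path at B3LYP-D3(BJ)/def2-SVP in the gas phase lies 24.7 kcal/mol under the calculated value.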